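Start with what sits on the reacting atoms in `C[S@@:4](=[O:2])[CH2:7][CH2:5]CC#N>>C[S:4][OH:2].N#CC[CH:5]=[CH2:7]`. S4 carries three neighbours as drawn: a methyl group, the oxygen O2 and the methylene carbon C7. S4 is also a stereocentre, with its configuration given in the drawing. C7 bears two hydrogens, and its only other neighbour is C5. C5 is a methylene carbon as well: it bears H5, a second hydrogen, C7 and a cyanomethyl group. The cyano group therefore sits on the carbon next to C5, and neither reacting carbon carries it directly. Walking outward from sulfur, the chain runs S4, C7, C5, a further methylene, then the nitrile carbon, which makes four carbons on that side of the sulfoxide and a single methyl carbon on the other.

As drawn, from left to right, this step is a sulfoxide syn elimination.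

Now the bookkeeping, from left to right. One molecule goes in and two come out. Five named atoms take part: S4, O2, H5, C5 and C7. H5-C5 breaks and H5-O2 forms, which moves H5 from carbon to oxygen. C7-S4 breaks, and this is the bond that cuts the molecule into its two products. C5-C7 rises to a double bond, and S4-O2 drops to a single bond. That makes two bonds broken, one formed and two changed in order, all in the same step.

Then the two products. The sulfur fragment is `C[S:4][OH:2]`, methanesulfenic acid: S4 keeps its methyl group and O2, and O2 carries the former H5. S4 has two neighbours here and is no longer a stereocentre. The carbon fragment is `[CH2:7]=[CH:5]CC#N`, with C7 as the terminal methylene end of the alkene and C5 as the inner alkene carbon, which holds its remaining hydrogen and the cyanomethyl group. H5 is the only hydrogen that moves: the second hydrogen on C5 and both hydrogens on C7 stay where they are. The methyl group on S4, the methylene next to C5 and the cyano group pass through the step with their bonds as drawn.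

Energies are electronic, at B3LYP-D3(BJ)/def2-SVP in the gas phase, counted from the minimum at the reactant end of the path; how far a bond has come means the share made of its change in Wiberg bond order between the path's two ends. 20.7 kcal/mol up to the saddle point, +2.8 kcal/mol from end to end of the path. The saddle point in numbers: H5-O2 1.25 Å (bond order 0.44), H5-C5 1.36 Å (bond order 0.45) and C7-S4 2.40 Å (bond order 0.44). On the mean the three forming and breaking bonds have come 51% of their way at the saddle point; the 65 steps of its class computed alike show a median of 50%, eight of ten between 49% and 52%: this step lies at the upper edge of that span, within a point of its end. These steps split at their median reaction energy, +1.2 kcal/mol: the half with the lower reaction energies has its saddle points at a median of 50%, the other half at 51%: within a point of each other: in this class the two halves do not part; this step is of the half with the higher reaction energies. Three classes computed alike, in the order of their median reaction energies, each with that median and with the median of how far the bonds have come at its saddle points: a [4+2] cycloaddition of an alpha-oxoketene with an alkyne to a 4H-pyran-4-one, 244 steps: -58.4 kcal/mol, 24%; a loss of carbon dioxide from a beta-lactone ([2+2] cycloreversion to an alkene), 170 steps: -14.9 kcal/mol, 59%; this step's class, 65 steps: +1.2 kcal/mol, 50%. On a next step of this step's class allow for 2 points to either side of the class's median: eight of ten or more of its steps lie within that. Oxidised sulfur needs a larger basis than def2-SVP. With the geometries unchanged, a better level, ωB97M-V/def2-TZVP, gives this step a barrier of 33.9 kcal/mol and a reaction energy of +12.8 kcal/mol. At ωB97M-V/def2-TZVP the median reaction energy for this step's class would be about +10 kcal/mol in place of +1.2 kcal/mol.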